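How high is the barrier for the step between the substrate and the tert-butyl radical? The reaction as drawn is `Cc1cc(O)c(CC(=O)[C:7](CC[C@H]2[C@@H](C)CCCC2(C)C)=[CH2:4])c(O)c1C=O.C[C:2](C)C>>Cc1cc(O)c(CC(=O)[C:7](CC[C@H]2[C@@H](C)CCCC2(C)C)[CH2:4][C:2](C)(C)C)c(O)c1C=O`. In kind, the step is an attack of a carbon radical on the methylene end of an alkene that bears a carbonyl group.

A review of this case begins with the drawn bonds. C4-C2 forms, joining the methylene carbon C4 to the radical carbon C2, which carries three methyl groups. C4-C7 turns into a single bond, and in the drawn product C7 is the radical centre. C4 carries two hydrogens in the substrate. C7 carries the carbonyl carbon and a two-carbon chain. That chain ends in a six-membered carbocycle bearing three methyl groups. On the far side of the carbonyl group, a methylene links to an aromatic ring with two hydroxyl groups, a methyl group and an aldehyde group.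

Two questions on geometry are open. How far apart are C4 and C2 at the saddle, and how much has C4-C7 stretched there? For the alkene bond, the calculated geometries show C4-C7 of length 1.33 Å in the path's first minimum. The saddle point answers with C4-C2 at 2.35 Å at the saddle point, beside C4-C7 at 1.35 Å in the transition structure. Next come C4-C2 measuring 1.56 Å at the path's product end and C4-C7 measuring 1.49 Å at the path's end.

What remains is the energy of the step. As for energies, the measure is gas-phase free energy (Grimme's treatment of low modes, at 298 K and 1 atm), from the partners' complex. A neural network potential named OrbMol v2 gave both energies and geometries. The calculation arrives at a barrier that comes to 4.1 kcal/mol. The step as a whole comes out with a reaction energy of -22.2 kcal/mol from start to end of the path. One conformer and arrangement of the partners was followed, and a lower one may exist. The potential was fitted to ωB97M-V in def2-TZVPD.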